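`CO[C:1]([O:8][C@@H:6](C1CC1)[CH:4]=[CH2:9])=[CH2:2]`

Student: What changes in this rearrangement when the cyclopropyl group on C6 is replaced by a formyl group?

Tutor: Let us begin with what stays the same. In both reactants C1 carries a methoxy group and is double-bonded to the methylene end C2, O8 links C1 to C6, and C6 bears a vinyl unit, with C4 double-bonded to the end carbon C9. The same bonds change in both: C2-C9 forms and O8-C6 breaks in the same step, while C1-O8 rises to a double bond, C6-C4 rises to a double bond, and C2-C1 and C4-C9 each drop to a single bond. With labels on the reacting atoms, the cyclopropyl reaction is `CO[C:1]([O:8][C@@H:6](C1CC1)[CH:4]=[CH2:9])=[CH2:2]>>CO[C:1](=[O:8])[CH2:2][CH2:9]/[CH:4]=[CH:6]/C1CC1` and the formyl reaction is `CO[C:1]([O:8][C@@H:6](C=O)[CH:4]=[CH2:9])=[CH2:2]>>CO[C:1](=[O:8])[CH2:2][CH2:9]/[CH:4]=[CH:6]/C=O`.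

One thing differs: the group on C6. C6 loses a bond in this step, and the change sits directly on that reacting atom. What does this do to the barrier? And what do the two transition states look like?

A word on the energies first: barriers are counted from the reactant at its lowest located minimum; unless something else is named they are given in electronic energy, in the gas phase, at ωB97M-V/def2-TZVP//B3LYP-D3(BJ)/def2-SVP. In the calculation, from the cyclopropyl member to the formyl member the barrier in electronic energy above the reactant at its lowest located minimum at ωB97M-V/def2-TZVP//B3LYP-D3(BJ)/def2-SVP in the gas phase goes up by 1.6 kcal/mol, from 24.9 kcal/mol to 26.5 kcal/mol.

Now for the transition states, where bond orders are Wiberg bond orders in the IAO basis, at B3LYP-D3(BJ)/def2-SVP. The calculation places both on the path: the transition state is early in both members. The reacting atoms form a ring of six atoms, a boat for the cyclopropyl member and a boat, s-cis, for the formyl member.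

The group stands on C6. The next bond to ask about is O8-C6, and the optimised structures answer: O8-C6 at the transition state of the cyclopropyl member, 1.90 Å, is longer than that bond at the transition state of the formyl member, 1.86 Å. And C2-C9, the new bond? Here C2-C9 at the transition state of the formyl member, 2.77 Å, is longer than that bond at the transition state of the cyclopropyl member, 2.68 Å.

Which of the two bonds has come further in each member? At the transition state of the cyclopropyl member, O8-C6 is further along than C2-C9, and O8-C6 is further along than C2-C9 at the transition state of the formyl member. How evenly do they share the change? The two members are about the same in the share of its change in bond order that C2-C9 has made and the share of its change in bond order that O8-C6 has made, all at the transition state.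

Where does each step end? Both end in a methyl ester, with a new double bond between C4 and C6. For the whole step, the reaction energy in electronic energy between the separate, relaxed molecules of the two sides at ωB97M-V/def2-TZVP//B3LYP-D3(BJ)/def2-SVP in the gas phase for the cyclopropyl member, -36.8 kcal/mol, is higher than that for the formyl member, -41.0 kcal/mol.

For a second look at the two barriers, the barrier in electronic energy above the reactant at its lowest located minimum at B3LYP-D3(BJ)/def2-SVP in the gas phase for the cyclopropyl member, 19.6 kcal/mol, and that for the formyl member, 18.9 kcal/mol, are about the same.

Does the barrier go along with the distance of the forming bond here?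

In this pair the lower barrier in electronic energy above the reactant at its lowest located minimum at ωB97M-V/def2-TZVP//B3LYP-D3(BJ)/def2-SVP in the gas phase goes with the shorter C2-C9 distance at the transition state.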